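Which bonds change in this step, and what does the calculation give for its barrier and for a next step of its class? In the reaction `C[CH:7]=[C:5]=O.N#Cc1cccc([CH:6]=[O:9])c1>>C[C@H:7]1[C:5](=O)[O:9][C@H:6]1c1cccc(C#N)c1`, C7 of the ketene bears a methyl group and one hydrogen and is doubly bonded to C5, while C5 bears no hydrogen and is doubly bonded to the ketene oxygen as well. In the aldehyde, C6 bears one hydrogen and a benzene ring and is doubly bonded to O9. That ring also carries a cyano group, meta to C6: one ring carbon lies between the carbon bearing the cyano group and the carbon bearing C6. As drawn, from left to right, this step is a [2+2] cycloaddition of a ketene with a carbonyl compound to a beta-lactone.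

Four atoms take part: C7 and C5 from the ketene, C6 and O9 from the aldehyde. Two bonds form, each joining one molecule to the other. C7-C6 forms between the methyl-bearing end of the ketene and the aldehyde carbon. C5-O9 forms between the central ketene carbon and the aldehyde oxygen. No bond breaks as drawn. C7-C5 drops to a single bond, and C6-O9 drops to a single bond. The methyl group, the benzene ring and the cyano group remain as they were drawn.

New in the product is a four-membered ring of C7, C5, O9 and C6. C5 is now a lactone carbonyl carbon that keeps its oxygen by a double bond and bears O9 as the ring oxygen. C7 bears the methyl group and one hydrogen, C6 bears the cyano-substituted benzene ring and one hydrogen, and both are drawn with a defined configuration.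

Electronic energies in the gas phase, barriers from the separated molecules; both levels on geometries from B3LYP-D3(BJ)/def2-SVP. From B3LYP/def2-SVP to B3LYP-D3(BJ)/def2-SVP this step's barrier goes from 24.3 kcal/mol to 18.4 kcal/mol: by -5.9 kcal/mol. For that change the class's median is -5.8 kcal/mol over 357 steps computed alike; eight of ten lie between -7.6 kcal/mol and -4.4 kcal/mol; this step lies inside that span. For a next step of this class computed alike: add the class's median to the barrier at B3LYP/def2-SVP and allow for 1.8 kcal/mol: so near the sum came to the barrier at B3LYP-D3(BJ)/def2-SVP in eight of ten or more of these steps. Held against this step: the sum, 18.5 kcal/mol, lies 0.1 kcal/mol from the barrier at B3LYP-D3(BJ)/def2-SVP, 18.4 kcal/mol: inside the allowance.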